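I keep seeing several numbers for the barrier of this step: which one is the barrier?

Take the bonds that must be made and broken in `n1[c:9](c(nc(c1C(N=C(N)N)=O)N)NC1CCCCC1)[Cl:2].C[NH:7]C>>NC(=NC(=O)c1c(N)nc(NC2CCCCC2)[c:9]([NH+:7](C)C)n1)N.[Cl-:2]`: C9-N7 forms and C9-Cl2 breaks. The drawing shows an attack of a neutral amine at a heteroaryl carbon that bears chlorine. In the dimethylamine, N7 carries two methyl groups and one hydrogen. In the substrate, C9 is a ring carbon that bears Cl2. In the product, N7 is bonded to C9, keeps both methyl groups and its hydrogen, and bears a positive formal charge, while Cl2 stands alone as chloride.

Now your question splits into three. How high does the saddle point between these two sides lie? Does that height depend on the kind of energy we use? Does it depend on where we put the zero? Let us take them in turn.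

For all that comes, energies are gas-phase electronic energy, measured from the isolated molecules, save where noted. Structures and energies were computed with OrbMol v2 (a neural network potential). The step faces a barrier of 30.4 kcal/mol, in electronic energy, above the separated molecules. The barrier belongs to a single initial conformer.

Now go from the bare electronic energy to free energy. In the treatment of low modes after Grimme, each vibration's entropy lies between that of a harmonic oscillator and that of a free rotor, the softer vibrations standing closer to the rotor, while zero-point energy and enthalpy stay harmonic. The barrier counted from the separate molecules rises by 14.7 kcal/mol once free energy (low modes treated after Grimme, 298 K, 1 atm) is used instead of electronic energy. The step then faces a barrier of 45.1 kcal/mol, in free energy, above the isolated molecules.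

Next comes the zero. Two partners offer two of them: the molecules apart, or the two gathered in one minimum. The second choice gives a barrier of 36.4 kcal/mol, in electronic energy, above the partners' complex. Counting from the complex of the two partners instead of the separate molecules puts 6.0 kcal/mol on the electronic barrier. Beside it stands a barrier of 39.5 kcal/mol, in free energy, above the partners' complex.

Where does the step lead? The calculation gives a -20.0 kcal/mol reaction energy, in electronic energy, between the two end minima, the products lying together as an ion pair (from the complex, not from the isolated molecules). The potential stands in for ωB97M-V/def2-TZVPD. To agree with DFT on similar steps, the energy of the saddle point was lowered by three tenths of a kcal/mol.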